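`[H]/N=[CH:3]/[O:6][C:1](C)=[C:4]=C`

The question is how far the barrier of this one-molecule rearrangement depends on the way its energy is calculated, and what allowance that gives for a next step of its kind. As drawn, C3 bears one hydrogen and a doubly bonded nitrogen with its own hydrogen, O6 links C3 to C1, C1 bears a methyl group, and C4 is the central carbon of an allene, with C1 on one side and a terminal methylene on the other: `[H]/N=[CH:3]/[O:6][C:1](C)=[C:4]=C>>[H]/N=[CH:3]/[C:4](=C)[C:1](C)=[O:6]`. A carbon-carbon bond forms, a carbon-oxygen bond breaks, a carbon-oxygen single bond becomes a double bond and a carbon-carbon double bond becomes a single bond: this step and the other members of its class, steps that start from one molecule, taken from a public data set and computed anew, share this pattern of bonds. Membership goes by the changing bonds and by which of them share an atom, not by what else the molecule bears; the largest member has 10 non-hydrogen atoms. Reactant and product are isomers, with one open-chain molecule on each side. The imine unit on C3 shifts from the oxygen O6 to the central allene carbon C4. C4-C3 forms and C3-O6 breaks. C1-O6 rises to a double bond, and C1-C4 drops to a single bond. At the saddle point the reacting atoms C1, C3, C4 and O6 form a ring of four atoms. The product is a methyl ketone with C1 as its carbonyl carbon; C4 now bears C1, the methylene and C3, and C3 bears C4 in place of O6. Geometries from B3LYP-D3(BJ)/def2-SVP; on them electronic energies in the gas phase, barriers from the minimum at the reactant end of the path. -3.5 kcal/mol: by so much this step's barrier moves from M06-2X/def2-TZVP, 58.7 kcal/mol, to ωB97M-V/def2-TZVP, 55.2 kcal/mol. Over 82 steps of the class, computed alike, that change has a median of -3.0 kcal/mol; its middle eight tenths run from -3.8 kcal/mol to -1.1 kcal/mol: this step lies inside that span. For a next step computed alike expect the barrier at ωB97M-V/def2-TZVP within 1.9 kcal/mol of its barrier at M06-2X/def2-TZVP plus the class's median: it held in eight of ten or more of these steps. Two distances for this step: 3.5 kcal/mol between its barriers at M06-2X/def2-TZVP and at ωB97M-V/def2-TZVP as they stand, 0.5 kcal/mol once the median is added (55.7 kcal/mol): the latter is within the allowance. This step is itself among the 82 steps counted.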